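A: Two bonds to settle in `C[C:6]#[N+:5][CH-:7]/[C:3](C)=[C:1](/c1cccc(C#N)c1)[CH3:2]>>C/[CH:6]=[N:5]/[CH:7]=[C:3](/C)[C:1](c1cccc(C#N)c1)=[CH2:2]`: H2-C6 forms and H2-C2 breaks.

The step drawn here, read from left to right, is a [1,6] shift of hydrogen from a methyl group, cis to the dipole on the far carbon of the vinyl group, to the nitrile carbon of a C-vinyl nitrile ylide, giving a 2-azatriene.

B: What sits on the reacting atoms?

A: C2 is a methyl carbon on C1, and C1 also carries a benzene ring with a cyano group. C1 is double-bonded to C3, which bears another methyl group and links to C7. C7 is the formally negative carbon, joined to the formally positive N5. N5 is triple-bonded to C6, which carries a methyl group too.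

B: And the bonds between the two ends?

A: As drawn, C2-C1 rises to a double bond, C1-C3 drops to a single bond, C3-C7 rises to a double bond and N5-C6 drops from a triple to a double bond.

B: So how long are H2-C2 and H2-C6 at the transition state, and does one of them come further than the other?

A: H2-C2 starts from an H2-C2 distance of 1.11 Å at the reactant end of the path, and the optimised saddle point has 1.45 Å for H2-C6 and 1.29 Å for H2-C2 at the transition state.

B: In terms of bond order?

A: The charges are IAO charges and the bond orders are of Wiberg's kind, in the IAO basis, at B3LYP-D3(BJ)/def2-SVP. On that scale, H2-C6 stands at 40% of its change in bond order at the transition state, and H2-C2 stands at 41% of its change in bond order. H2-C2 and H2-C6 are about equally far along at the transition state, and the transition state is central.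

B: What about the carbon chain between them?

A: There the calculation has C2-C1 with a bond order of 1.23 at the transition state, C1-C3 with a bond order of 1.44 and C3-C7 with a bond order of 1.32. Next to these stands N5-C7 with a bond order of 1.38.

B: What charge does H2 carry while it moves?

A: The path has a charge of 0.13 e on H2 at the reactant end of the path and a charge of 0.12 e on H2 at the transition state.

B: Is there an intermediate on the way?

A: The path has a single stage.

B: How high is the climb?

A: Here the level is B3LYP-D3(BJ)/def2-TZVP//B3LYP-D3(BJ)/def2-SVP in the gas phase, energies are told in electronic energy and a barrier is measured from the reactant at its lowest located minimum, save where something else is named. The climb comes out as a barrier that comes to 12.7 kcal/mol in electronic energy above the reactant at its lowest located minimum at B3LYP-D3(BJ)/def2-TZVP//B3LYP-D3(BJ)/def2-SVP in the gas phase.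

B: And where does the step end?

A: It ends with a -22.9 kcal/mol reaction energy in electronic energy between the reactant and the product, each at its lowest located minimum at B3LYP-D3(BJ)/def2-TZVP//B3LYP-D3(BJ)/def2-SVP in the gas phase.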